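`C[C:4]#[C:2]C.FC(F)[S:9][OH:8]>>C/[CH:4]=[C:2](\C)[S@:9](C(F)F)=[O:8]`

`C[C:4]#[C:2]C.Fc1c(F)c(F)c([S:9][OH:8])c(F)c1F>>C/[CH:4]=[C:2](\C)[S@:9](c1c(F)c(F)c(F)c(F)c1F)=[O:8]`

The pair shown is made of two reactions of a single class: from left to right as drawn, a syn addition of a sulfenic acid to an alkyne over five centres, giving the vinyl sulfoxide each time.

The single change between the two reactions is the group on S9: the difluoromethyl member carries there a carbon with two fluorines and one hydrogen, the pentafluorophenyl member a six-membered carbon ring with five fluorines, bonded to S9 through its one ring carbon that has no fluorine. On the left-hand side of each reaction stand two separate molecules. One is the alkyne, identical in both members: a four-carbon chain in which C2 and C4 are joined by a triple bond and each bears a methyl group. The other is the sulfenic acid, in which S9 bears the varied group and O8, and O8 bears H8. On the right-hand side stands one molecule, the vinyl sulfoxide. Two bonds are new there in both members, C4-H8 and C2-S9, and one is gone, O8-H8. C4-C2 is a triple bond on the left-hand side and a double bond on the right-hand side; the bond between sulfur and oxygen is drawn single on the left-hand side and double on the right-hand side. As drawn, H8 and S9 stand on the same side of C4-C2. The varied group sits on S9, itself an atom whose bonds change, on both sides of each reaction; on the right-hand side S9 links it to C2 and O8. Its fluorines lie further off.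

The four reaction energies are electronic energies, computed at B3LYP-D3(BJ)/def2-SVP; which member has the lower, that is the more negative, reaction energy is said only for differences above 1.0 kcal/mol; the four numbers rest on the structures optimised in the gas phase; a reaction energy is, for both members, the difference between the separate, relaxed molecules of the two sides, left-hand side subtracted from right-hand side.

For the reaction energy in the gas phase the calculation returns -20.5 kcal/mol for the difluoromethyl member and -19.3 kcal/mol for the pentafluorophenyl member: the difluoromethyl member is lower in reaction energy by 1.2 kcal/mol.

The difluoromethyl member's reaction energy in a conductor-like polarizable continuum model of acetonitrile amounts to -19.6 kcal/mol, the pentafluorophenyl member's to -19.2 kcal/mol: a difference of 0.4 kcal/mol, too close to call.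

On paper, the pentafluorophenyl member's reaction forwards and the difluoromethyl member's backwards add up to an exchange, whose energy is the pentafluorophenyl member's reaction energy less the difluoromethyl member's.

Putting the conductor-like model of acetonitrile in place of the gas phase shifts the difluoromethyl member's reaction energy by +0.9 kcal/mol and the pentafluorophenyl member's by +0.1 kcal/mol; the difference reads +1.2 kcal/mol in the gas phase and +0.4 kcal/mol in the conductor-like model of acetonitrile and so changes by 0.8 kcal/mol.

From 172 reactions of this class 217 pairs were formed and counted: one reaction energy shifts by 0.7 kcal/mol and a pair's difference by 0.5 kcal/mol (median sizes); in eight pairs out of ten the difference changes by 0.9 kcal/mol at most; ranking is possible in the gas phase for 144 pairs: in the conductor-like model of acetonitrile the ranking comes out the same in 133, opposite in none, too close to call in 11; that count includes this pair.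

For a pair of the class that was not counted, carry the difference in the gas phase over unchanged; eight times out of ten the difference in the conductor-like model of acetonitrile lies within 0.9 kcal/mol of that; the lower member stays the lower in 133 of 144 pairs that can be ranked; the 0.5 kcal/mol of a difference compares with 0.7 kcal/mol for a reaction energy on its own: larger, though not double; whether the continuum model is right in itself, these counts do not say.

The rule, applied to this pair, misses by 0.8 kcal/mol, within the 0.9 kcal/mol allowed; in the gas phase the lower reaction energy belongs to the difluoromethyl member; in the conductor-like model of acetonitrile the call is too close.

How often such an estimate holds was counted on some computed cases of the class; for further cases it may hold less often.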